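Here are the structures, so read off the groups on the reacting atoms: `CC(=O)[N-:4][N+:1](C)=[CH2:3].C/[CH:5]=[CH:6]\C=O>>CC(=O)[N:4]1[N:1](C)[CH2:3][C@H:6](C=O)[C@@H:5]1C`. On the left, N4 carries an acetyl group and a formal negative charge. Its neighbour N1 carries a methyl group and a formal positive charge, and it is doubly bonded to C3, a bare methylene end. In the alkene, C5 carries a methyl group and C6 a formyl group, and these two substituents stand cis across the double bond.

As drawn, from left to right, this step is a 1,3-dipolar cycloaddition of an azomethine imine to an alkene.

What has to change? Two bonds form, C3-C6 and N4-C5. C3-N1 drops to a single bond, and C6-C5 drops to a single bond. The product has a five-membered ring with both nitrogens in it.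

What would you expect from the drawing alone? The forecaster reasoned that the acetyl group would make the dipole comparatively stable. It reasoned that the formyl group would make the alkene electron poor, and it expected charge to flow from the dipole into the alkene. The forecaster expected the cis methyl group to push the barrier above what a trans alkene would need. It expected the exchange of two pi bonds for two sigma bonds to release energy, and it expected the stabilised dipole and the new ring to hold that release back.

So how high is the climb? For what comes next, unless something else is named, barriers are counted from the separated molecules and given in electronic energy, in the gas phase, at ωB97M-V/def2-TZVP//B3LYP-D3(BJ)/def2-SVP. The calculation finds a 6.0 kcal/mol barrier above the separated molecules, in electronic energy at ωB97M-V/def2-TZVP//B3LYP-D3(BJ)/def2-SVP in the gas phase. The blind forecast of 15.0 kcal/mol for the barrier in electronic energy above the separated molecules at ωB97M-V/def2-TZVP//B3LYP-D3(BJ)/def2-SVP in the gas phase came out 9.0 kcal/mol too high.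

Now walk through the kinds of energy. Next comes a 7.8 kcal/mol barrier above the separated molecules, in electronic energy with zero-point energy at ωB97M-V/def2-TZVP//B3LYP-D3(BJ)/def2-SVP in the gas phase. Enthalpy brings a 7.1 kcal/mol barrier above the separated molecules, in enthalpy at ωB97M-V/def2-TZVP//B3LYP-D3(BJ)/def2-SVP in the gas phase.

What is the free energy of activation? It is the height of the saddle point that sets the rate of a step, with the thermal motion of the molecules counted in.

Here you meet a 21.6 kcal/mol barrier above the separated molecules, in free energy (harmonic, 1 atm) at ωB97M-V/def2-TZVP//B3LYP-D3(BJ)/def2-SVP in the gas phase. Treating the low modes after Grimme gives a 21.7 kcal/mol barrier above the separated molecules, in free energy (low modes after Grimme, 1 atm) at ωB97M-V/def2-TZVP//B3LYP-D3(BJ)/def2-SVP in the gas phase. Change the standard state and you read a 19.7 kcal/mol barrier above the separated molecules, in free energy (harmonic, 1 M) at ωB97M-V/def2-TZVP//B3LYP-D3(BJ)/def2-SVP in the gas phase. The low-mode treatment at that standard state gives a 19.8 kcal/mol barrier above the separated molecules, in free energy (low modes after Grimme, 1 M) at ωB97M-V/def2-TZVP//B3LYP-D3(BJ)/def2-SVP in the gas phase.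

From where do you count? The two partners can form a complex, and that minimum is a starting point of its own. From there you find an 8.5 kcal/mol barrier above the complex of the two partners, in electronic energy at ωB97M-V/def2-TZVP//B3LYP-D3(BJ)/def2-SVP in the gas phase. The same saddle point also stands at an 11.7 kcal/mol barrier above the complex of the two partners, in free energy (harmonic, 1 M) at ωB97M-V/def2-TZVP//B3LYP-D3(BJ)/def2-SVP in the gas phase.

And where does the step lead? The path ends with a reaction energy of -36.3 kcal/mol between the minima at the two ends of the path, in electronic energy at ωB97M-V/def2-TZVP//B3LYP-D3(BJ)/def2-SVP in the gas phase. The step also shows a reaction energy of -30.2 kcal/mol between the minima at the two ends of the path, in electronic energy at B3LYP-D3(BJ)/def2-SVP in the gas phase. The calculation has a reaction energy of -48.0 kcal/mol between the separate, relaxed molecules of the two sides, in electronic energy at ωB97M-V/def2-TZVP//B3LYP-D3(BJ)/def2-SVP in the gas phase. The blind forecast of -37.0 kcal/mol for the reaction energy in electronic energy between the separate, relaxed molecules of the two sides at ωB97M-V/def2-TZVP//B3LYP-D3(BJ)/def2-SVP in the gas phase came out 11.0 kcal/mol too high.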